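You asked where the hydrogen on rhodium goes, so let us begin with the step itself: `[RhH:1]<-1(<-[C-]#[O+])(<-[CH2:3]=[CH:4]1c1c([nH]c(=O)n(c1)[C@H]1[C@H](O)[C@H](O)[C@H](O1)C)=O)(<-[P](C(C)C)(C(C)C)C(C)C)<-[C-]#[O+]>>[Rh:1](<-[C-]#[O+])(<-[P](C(C)C)(C(C)C)C(C)C)([C@@H:4]([CH3:3])c1cn([C@@H]2O[C@@H]([C@H]([C@H]2O)O)C)c([nH]c1=O)=O)<-[C-]#[O+]`

Arrows in the drawing mark atoms through which ligands lend electrons to the metal, and arrows from neighbouring carbons stand together for one side-on hold. The source of both energies and geometries is OrbMol v2 (a neural network potential).

Start at the far end, at the methyl group on the five-membered sugar ring. That ring holds one oxygen atom, four carbons and two hydroxy groups. The ring carbon on the other side of the oxygen bonds to a nitrogen of a six-membered ring, which contains two nitrogens and two carbonyl groups. Follow this ring round to the carbon that carries the vinyl group. C4 is the vinyl carbon attached to the ring, and C3 is its end carbon. Through this pair we reach Rh1, which also carries H1. The ligands of Rh1 at the start include triisopropylphosphine and two carbon monoxide ligands.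

The drawing shows an insertion of an alkene into a rhodium-hydrogen bond that gives the branched alkyl. In the drawing C3-H1 forms while Rh1-H1 and Rh1-C3 break. C4 stays on Rh1, and C3 ends as a methyl group with the former H1 among its hydrogens. This is a single step of the cycle, from a complex taken as formed.

The drawing gives the connections and leaves two questions open. How does the alkene face the metal hydrogen when the step begins? The alkene starts turned across the bond from Rh1 to H1 and must line up on the way. Does the calculation cover other placements of the ligands around Rh1? Forms with the ligands rearranged were not computed.

Now follow H1 through the three points. At the outset Rh1-H1 is 1.56 Å, at the top 1.62 Å. At the top C3-H1 is 1.58 Å, at the finish 1.09 Å, and at the top Rh1-C3 measures 2.26 Å. Rh1-C4 is 2.18 Å at the top, and the angle Rh1-H1-C3 is 90° at the top. The angle C4-Rh1-H1 measures 76° at the top. Together these values place H1 between Rh1 and C3. At the top C4-C3 is 1.43 Å; it is 1.39 Å at the outset and 1.54 Å at the finish.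

Last come the energies. OrbMol v2 approximates ωB97M-V/def2-TZVPD; a small network trained at that level on similar steps corrected its electronic energies. The electronic energies include no zero-point energy, while a hydrogen moves in this step. The scale is gas-phase electronic energy, from the first minimum. The insertion takes a climb of 11.7 kcal/mol to the saddle point. One starting conformer underlies the barrier. The second minimum sits 5.3 kcal/mol below the first.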